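Notes on this step, starting from the drawing: `C[CH:6]=[N+:9]=[N-:8].COC(OC)/[CH:4]=[CH:3]/C>>COC(OC)[C@@H:4]1[N:8]=[N:9][C@@H:6](C)[C@H:3]1C`. On the left, C6 of the diazo molecule carries a methyl group and one hydrogen. It is joined to the central nitrogen N9, and N8 is the terminal nitrogen. In the alkene, C3 carries a methyl group and C4 carries a dimethoxymethyl group, whose carbon holds two methoxy groups. On the right, C6, N9, N8, C4 and C3 make a ring of five atoms. N8 is bonded to C4, N9 to C6, and C6 to C3. C6 and C3 each keep their methyl group, and C4 keeps its dimethoxymethyl group. The new bonds are C6-C3 and N8-C4. C3-C4 drops to a single bond, and C6-N9 drops to a single bond.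

As drawn, from left to right, this step is a 1,3-dipolar cycloaddition of a diazo compound to an alkene.

The saddle point, where the reacting atoms form a ring of five atoms, was optimised at B3LYP-D3(BJ)/def2-SVP in gas phase, and so were the minima on both sides. Every other level in these notes is a single point on those geometries.

Two questions stay open for me. How high is the barrier at the level of the optimisation? And what number does each other level give on those geometries?

What follows is electronic energy at B3LYP-D3(BJ)/def2-SVP in the gas phase, with each barrier counted from the separated molecules, wherever nothing else is named. For this step the calculation has a 12.1 kcal/mol barrier in electronic energy above the separated molecules at B3LYP-D3(BJ)/def2-SVP in the gas phase. The reaction itself comes with a -35.8 kcal/mol reaction energy in electronic energy between the separate, relaxed molecules of the two sides at B3LYP-D3(BJ)/def2-SVP in the gas phase.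

Now the other levels, one at a time. What does B3LYP/def2-SVP give on those geometries? On them the calculation has a 21.2 kcal/mol barrier in electronic energy above the separated molecules at B3LYP/def2-SVP//B3LYP-D3(BJ)/def2-SVP in the gas phase. For the reaction, it has a -27.9 kcal/mol reaction energy in electronic energy between the separate, relaxed molecules of the two sides at B3LYP/def2-SVP//B3LYP-D3(BJ)/def2-SVP in the gas phase. And what is the size of the dispersion term in the barrier? At B3LYP-D3(BJ)/def2-SVP, in electronic energy, the D3(BJ) dispersion term lowers the barrier, counted from the separated molecules, by 9.1 kcal/mol.

Next comes PBE0-D3(BJ)/def2-SVP, again on those geometries. On the same geometries the calculation comes out with a 12.0 kcal/mol barrier in electronic energy above the separated molecules at PBE0-D3(BJ)/def2-SVP//B3LYP-D3(BJ)/def2-SVP in the gas phase. Its figure for the reaction is a -43.6 kcal/mol reaction energy in electronic energy between the separate, relaxed molecules of the two sides at PBE0-D3(BJ)/def2-SVP//B3LYP-D3(BJ)/def2-SVP in the gas phase. One comparison remains to note down, the barrier against the level of the optimisation. With B3LYP-D3(BJ)/def2-SVP as the reference, PBE0-D3(BJ)/def2-SVP//B3LYP-D3(BJ)/def2-SVP moves the barrier, counted from the separated molecules, by no more than 0.1 kcal/mol, in electronic energy in the gas phase: the two values count as about the same.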